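What has to happen to the bonds in `CC(C)O[C:8]1=[CH:1][CH2:9][N:4]=[N:3][CH2:6]1>>CC(C)O[C:8]([CH:1]=[CH2:9])=[CH2:6].[N:4]#[N:3]`?

Two bonds have to break, C9-N4 and C6-N3, and no new bond forms between atoms that were apart. As drawn, from left to right, this step is a retro-Diels-Alder loss of dinitrogen from a 3,6-dihydropyridazine to a diene.

The reactant, `CC(C)O[C:8]1=[CH:1][CH2:9][N:4]=[N:3][CH2:6]1`, is a six-membered ring of four carbons and two nitrogens, joined in the order C8, C1, C9, N4, N3, C6 and closed by the bond from C6 to C8. C8 and C1 share the carbon-carbon double bond of the ring, and N3 and N4 share a nitrogen-nitrogen double bond. C9 and C6 are methylene carbons, each bonded to one nitrogen. C1 carries one hydrogen, and C8 carries an isopropoxy group through its oxygen.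

The two nitrogens leave as dinitrogen, `[N:4]#[N:3]`. N3-N4 rises to a triple bond. The four ring carbons end as the open chain `[CH2:9]=[CH:1][C:8](=[CH2:6])OC(C)C`. C9-C1 rises to a double bond, C8-C6 rises to a double bond, and C1-C8 drops to a single bond.

Barriers are told in electronic energy, at B3LYP-D3(BJ)/def2-SVP; as its zero a barrier has the reactant at its lowest located minimum; the structures are the gas-phase ones throughout, and a solvent model is laid on them in single-point calculations. The barrier of this step is 14.4 kcal/mol in a conductor-like polarizable continuum model of acetonitrile, 15.0 kcal/mol in the SMD (solvation model based on density) continuum model of acetonitrile, a shift of +0.6 kcal/mol with the change of model. With 345 steps of this class counted, a median shift of +0.7 kcal/mol is found, and a span of +0.5 kcal/mol to +0.9 kcal/mol for eight of ten; this step belongs to those counted and lies within that span. For a further step that belongs to this class, the barrier in the SMD model of acetonitrile is estimated as the one in the conductor-like model of acetonitrile plus 0.7 kcal/mol, plus or minus 0.2 kcal/mol (so far does the span reach from its median); the margin tells how well the one model's barrier can stand in for the other's, nothing on either model's accuracy. Carried out on this step, the rule gives 14.4 kcal/mol plus 0.7 kcal/mol, that is 15.1 kcal/mol; computed in the SMD model of acetonitrile, the barrier is 15.0 kcal/mol, and that leaves 0.1 kcal/mol, inside the margin; with nothing added the gap would be 0.6 kcal/mol.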